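`FC(F)(F)[C:9]([CH:3]=[CH2:8])=[CH2:7].N#Cc1cccc([CH:5]=[O:2])c1`

The ring of reacting atoms at the saddle point has six members, C5, C8, C3, C9, C7 and O2, and the transition state is endo. The step as drawn is `FC(F)(F)[C:9]([CH:3]=[CH2:8])=[CH2:7].N#Cc1cccc([CH:5]=[O:2])c1>>N#Cc1cccc([C@@H:5]2[CH2:8][CH:3]=[C:9](C(F)(F)F)[CH2:7][O:2]2)c1`. As drawn, from left to right, this step is a hetero-Diels-Alder reaction of a diene with a heterodienophile. In the first starting molecule, C7 and C8 are the methylene ends of two carbon-carbon double bonds linked by C3-C9, and the trifluoromethyl group stands on C9. In the second, the carbon-oxygen double bond C5-O2 is attached to a benzene ring that also carries a cyano group. Two bonds form, C8-C5 and C7-O2. In the product, C5-O2 has dropped to a single bond, C8-C3 and C9-C7 have each dropped to a single bond, and C3-C9 has risen to a double bond.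

The saddle point and the minima on both sides were optimised at B3LYP-D3(BJ)/def2-SVP, and each further level named below is a single point on those geometries. How high does the saddle point stand above the separated molecules? What energy lies between the two sides of the step? How far do these answers differ from level to level?

What follows is electronic energy at B3LYP-D3(BJ)/def2-SVP in the gas phase, with each barrier counted from the separated molecules, wherever nothing else is named. The calculation gives a 16.4 kcal/mol barrier above the separated molecules, in electronic energy at B3LYP-D3(BJ)/def2-SVP in the gas phase. For the step as a whole, it finds a -26.3 kcal/mol reaction energy between the separate, relaxed molecules of the two sides, in electronic energy at B3LYP-D3(BJ)/def2-SVP in the gas phase.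

The next single point takes another basis set with the same functional, and it yields a 15.8 kcal/mol barrier above the separated molecules, in electronic energy at B3LYP-D3(BJ)/6-31G(d)//B3LYP-D3(BJ)/def2-SVP in the gas phase. The step as a whole then comes to a -25.8 kcal/mol reaction energy between the separate, relaxed molecules of the two sides, in electronic energy at B3LYP-D3(BJ)/6-31G(d)//B3LYP-D3(BJ)/def2-SVP in the gas phase. With B3LYP-D3(BJ)/def2-SVP as the reference, B3LYP-D3(BJ)/6-31G(d)//B3LYP-D3(BJ)/def2-SVP moves the barrier, counted from the separated molecules, by no more than 0.6 kcal/mol, in electronic energy in the gas phase: the two values count as about the same.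

A third basis set with that functional brings a 20.8 kcal/mol barrier above the separated molecules, in electronic energy at B3LYP-D3(BJ)/def2-TZVP//B3LYP-D3(BJ)/def2-SVP in the gas phase. Between the two sides of the step, the same single point places a -19.9 kcal/mol reaction energy between the separate, relaxed molecules of the two sides, in electronic energy at B3LYP-D3(BJ)/def2-TZVP//B3LYP-D3(BJ)/def2-SVP in the gas phase. With B3LYP-D3(BJ)/def2-SVP as the reference, B3LYP-D3(BJ)/def2-TZVP//B3LYP-D3(BJ)/def2-SVP gives a barrier, counted from the separated molecules, that is 4.4 kcal/mol higher, in electronic energy in the gas phase.

The remaining single point keeps this third basis set and takes another functional, which yields a 23.8 kcal/mol barrier above the separated molecules, in electronic energy at ωB97X-D/def2-TZVP//B3LYP-D3(BJ)/def2-SVP in the gas phase. For the step as a whole, it returns a -26.6 kcal/mol reaction energy between the separate, relaxed molecules of the two sides, in electronic energy at ωB97X-D/def2-TZVP//B3LYP-D3(BJ)/def2-SVP in the gas phase. With B3LYP-D3(BJ)/def2-SVP as the reference, ωB97X-D/def2-TZVP//B3LYP-D3(BJ)/def2-SVP gives a barrier, counted from the separated molecules, that is 7.4 kcal/mol higher, in electronic energy in the gas phase.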